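`CC(C)[C:1]([C:10](C)=[O:7])=[C:8]=[O:2].C[CH:6]=[O:5]`

Which bonds between O7, C6, C8 and O5 have to be made, and which have to be broken? You read that from the labels of the reaction as drawn: `CC(C)[C:1]([C:10](C)=[O:7])=[C:8]=[O:2].C[CH:6]=[O:5]>>CC(C)[C:1]1=[C:10](C)[O:7][C@H:6](C)[O:5][C:8]1=[O:2]`. The step drawn here, read from left to right, is a [4+2] cycloaddition of an alpha-oxoketene with a carbonyl compound to a 1,3-dioxin-4-one.

What are the two molecules? One of them, `C[C:10](=[O:7])[C:1](=[C:8]=[O:2])C(C)C`, holds the ketene unit: its central carbon C8 carries O2 by a double bond and C1 by a double bond. C1 is the substituted end of that unit. It bears an isopropyl group and C10, a carbonyl carbon with a methyl group and a double bond to O7. The other molecule, `C[CH:6]=[O:5]`, is acetaldehyde: C6 carries a methyl group and a hydrogen, and its double bond goes to O5.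

Which atoms meet? The oxygen of the ketone end, O7, meets the aldehyde carbon C6, and the aldehyde oxygen O5 meets the ketene carbon C8. O7-C6 forms and C8-O5 forms. Those are the two new bonds, and nothing breaks outright. What else changes as drawn? O7-C10 drops to a single bond, and C6-O5 drops to a single bond. C1-C8 drops to a single bond too, and C10-C1 rises to a double bond.

And the product? In `C[C:10]1=[C:1](C(C)C)[C:8](=[O:2])[O:5][C@@H:6](C)[O:7]1` you find a new six-membered ring, closed through both oxygens O5 and O7. C8 is now a ring carbonyl carbon, bearing O2 and O5. C6 is a stereocentre with its methyl group, its hydrogen and two ring oxygens, drawn as one configuration. C1 still bears the isopropyl group, and C10 its methyl group.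

Gas phase, electronic energies, barriers from the separated molecules; the geometries come from B3LYP-D3(BJ)/def2-SVP. This step's barrier is 8.4 kcal/mol at B3LYP/def2-SVP and 3.0 kcal/mol at B3LYP-D3(BJ)/def2-SVP: it moves by -5.4 kcal/mol. In its class, 67 steps computed alike, the same change comes to -6.0 kcal/mol in the median and to between -7.6 kcal/mol and -4.9 kcal/mol in eight of ten: this step lies inside that span. What to allow for on a next step of this class computed alike: 1.6 kcal/mol around the barrier at B3LYP/def2-SVP with the class's median added, as in eight of ten or more of these steps. For this step the sum is 2.4 kcal/mol and the barrier at B3LYP-D3(BJ)/def2-SVP 3.0 kcal/mol: 0.6 kcal/mol apart, within the allowance; with nothing added the two barriers lie 5.4 kcal/mol apart; this step is one of the 67 steps counted.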